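On seeing `CO[C:1]1=[N:5][C@H:8](c2ccc(Cl)cc2)[CH2:9]1>>CO[C:1](/[N:5]=[CH:8]/c1ccc(Cl)cc1)=[CH2:9]` the forecaster thought of the four-membered ring and of what its opening would release. As drawn, from left to right, this step is a four-electron ring opening of a 1-azetine. The ring as drawn holds C1, N5, C8 and C9, with a double bond between C1 and N5. C1 carries the methoxy group, C8 carries the para-chlorophenyl group and one hydrogen, and C9 is a methylene. No atom leaves and none arrives, so ring and chain are isomers. As drawn, C9-C8 breaks, C9-C1 rises to a double bond, N5-C8 rises to a double bond, and C1-N5 drops to a single bond. One bond breaks, none forms, and the other three change their order. The open chain runs from the methylene end C9 through C1 and N5 to C8.

The forecaster reasoned that the nearest comparison was the all-carbon ring that opens to a conjugated diene. Both substituents were expected to make the barrier smaller than in that bare ring. The aryl group should spread the partial radical or charge character developing at C8, the end of the breaking bond. The methoxy group on C1 was expected to enrich the ring double bond and to stabilise the delocalised transition state. The forecaster concluded that the barrier would stand noticeably below that of the bare ring. For the position of the transition state, opening the small ring and gaining a conjugated chain were expected to release a good deal of energy. That release should pull the transition state toward the reactant side. The forecaster argued that the breaking bond would nevertheless have to stretch substantially before the orbitals had reorganised. The forecaster pictured C9-C8 as stretched but still partly intact, and it concluded that the position would be central.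

The level is B3LYP-D3(BJ)/def2-SVP in the gas phase and the energies are given in electronic energy, unless something else is named; a barrier is counted from the minimum at the reactant end of the path. How high is the climb out of the ring? The calculation gives a 28.4 kcal/mol barrier in electronic energy above the minimum at the reactant end of the path at B3LYP-D3(BJ)/def2-SVP in the gas phase. The blind forecast of 26.0 kcal/mol for the barrier in electronic energy above the minimum at the reactant end of the path at B3LYP-D3(BJ)/def2-SVP in the gas phase lies 2.4 kcal/mol under the calculated value. The vibrational analysis shows a single imaginary frequency of 549i cm-1. Along the path the bonds change in one stage. The overall balance of the step comes out as a -1.9 kcal/mol reaction energy in electronic energy between the minima at the two ends of the path at B3LYP-D3(BJ)/def2-SVP in the gas phase. At this level and between these minima, the energy balance is less favourable than the forecaster expected.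

How far does the breaking bond stretch? The optimised geometries hold C9-C8 at 1.57 Å at the reactant end of the path and C9-C8 at 2.16 Å at the transition state. The forecast of 2.12 Å for C9-C8 is 0.04 Å shorter than the calculated value and counts as a hit. By bond order is meant the Wiberg bond order in the IAO basis, by charge the IAO charge. Charges on the two ends of this bond come next. The calculation assigns C9 with a charge of -0.29 e at the reactant end of the path and C9 with a charge of -0.39 e at the transition state. The other end has C8 with a charge of 0.02 e at the reactant end of the path and C8 with a charge of 0.05 e at the transition state.

How far have the four changing bonds moved? The optimised structure has C9-C8 with a bond order of 0.53 and C9-C1 with a bond order of 1.25. It also has N5-C8 with a bond order of 1.25 and C1-N5 with a bond order of 1.48. C9-C8 has covered 49% of the way to its product bond order. The blind forecast that the transition state would be central holds: this is a central transition state. With the geometries unchanged, a better level, ωB97M-V/def2-TZVP, gives this step a barrier of 33.7 kcal/mol and a reaction energy of +4.8 kcal/mol. In electronic energy the path therefore ends above its start, not below. A path's ends need not be the lowest conformers: between the lowest located minima of the two sides, ωB97M-V/def2-TZVP gives an electronic reaction energy of +1.1 kcal/mol.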